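`[H]/[N:5]=[N+:2](\[C-:7]=C)[CH2:6]N`

A: Three atoms form the ring in which the bonds change at the saddle point: N2, C6 and C7. The reactant is `[H]/[N:5]=[N+:2](\[C-:7]=C)[CH2:6]N`. N2 carries the formal positive charge and holds three neighbours: N5, the methylene carbon C6 and the carbanionic C7.
B: And the product?
A: `[H]/[N:5]=[N:2]\[C:7](=C)[CH2:6]N`. The aminomethyl group has moved from nitrogen to the neighbouring carbon. C6-N2 breaks and C6-C7 forms, both in the same step, and both formal charges are gone in the drawn product.
B: So C6 travels across the bond between N2 and C7 while these two atoms stay joined. The terminal methylene group on C7 and the amino group on C6 are spectators as drawn?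
A: As drawn, yes. Neither appears among the reacting atoms.
B: Then my questions. How high is the climb to that ring of three? And how much does the number move when the level changes while the geometries stay as they are?
A: The convention comes before any number: what follows is electronic energy at B3LYP-D3(BJ)/def2-SVP in the gas phase wherever nothing else is named, with each barrier counted from the minimum at the reactant end of the path.
B: Good. Start with the level that produced the geometries.
A: For the migration of C6 the calculation finds a barrier in electronic energy above the minimum at the reactant end of the path at B3LYP-D3(BJ)/def2-SVP in the gas phase that comes to 33.3 kcal/mol.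
B: And the energy between the two ends?
A: The charge-free product comes with a -30.8 kcal/mol reaction energy in electronic energy between the minima at the two ends of the path at B3LYP-D3(BJ)/def2-SVP in the gas phase.
B: Now the single points, one level after the other.
A: The next level in line yields a barrier in electronic energy above the minimum at the reactant end of the path at M06-2X/def2-TZVP//B3LYP-D3(BJ)/def2-SVP in the gas phase that comes to 36.8 kcal/mol.
B: Which is what shift against the starting value?
A: In electronic energy in the gas phase, the change from B3LYP-D3(BJ)/def2-SVP to M06-2X/def2-TZVP//B3LYP-D3(BJ)/def2-SVP raises the barrier, counted from the minimum at the reactant end of the path, by 3.5 kcal/mol.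
B: Reaction energy there?
A: The same single points return a -34.5 kcal/mol reaction energy in electronic energy between the minima at the two ends of the path at M06-2X/def2-TZVP//B3LYP-D3(BJ)/def2-SVP in the gas phase.
B: And the third level?
A: There the step shows a barrier in electronic energy above the minimum at the reactant end of the path at ωB97M-V/def2-TZVP//B3LYP-D3(BJ)/def2-SVP in the gas phase that comes to 37.6 kcal/mol.
B: The shift?
A: In electronic energy in the gas phase, the change from B3LYP-D3(BJ)/def2-SVP to ωB97M-V/def2-TZVP//B3LYP-D3(BJ)/def2-SVP raises the barrier, counted from the minimum at the reactant end of the path, by 4.3 kcal/mol.
B: What lies between the two ends of the path in that case?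
A: The single points come to a -36.3 kcal/mol reaction energy in electronic energy between the minima at the two ends of the path at ωB97M-V/def2-TZVP//B3LYP-D3(BJ)/def2-SVP in the gas phase.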